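Question: for the fragmentation of `C=[C:4](C)[CH2:7]C[C:8](=O)[NH:5]N` into `O=C1CC1` and `C=C(C)NN`, how high is the barrier, and by how much does the number differ from one level of theory to another?

Answer. The bonds change within a ring of four reacting atoms at the saddle point: C4, C7, C8 and N5. Written with labels, the step is `C=[C:4](C)[CH2:7]C[C:8](=O)[NH:5]N>>O=[C:8]1C[CH2:7]1.C=[C:4](C)[NH:5]N`. In the reactant, C4 is the substituted carbon of the alkene and carries the methylene carbon C7. One further methylene group links C7 to the carbonyl carbon C8, and C8 carries the hydrazide nitrogen N5. Four bonds take part. C7-C4 breaks and N5-C8 breaks, which frees the alkene carbon from the chain and the nitrogen from the carbonyl group. C7-C8 forms, so C7, the methylene group between and C8 become the three-membered ring of the ketone product. N5-C4 forms, which places the hydrazine unit on the alkene carbon of the second product. The two pairs of partners thus exchange across the four atoms.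

What remains open is the height of the saddle point, and what each other level does to that height. The saddle point and the minima on both sides were optimised once, and every other level is a single point on those structures. As to conventions, the level is B3LYP-D3(BJ)/def2-SVP in the gas phase and the energies are given in electronic energy, unless something else is named; a barrier is counted from the minimum at the reactant end of the path.

What is the share of the dispersion term in the barrier? In the calculation, at B3LYP-D3(BJ)/def2-SVP, in electronic energy, the D3(BJ) dispersion term lowers the barrier, counted from the minimum at the reactant end of the path, by 2.7 kcal/mol.

Which way does the barrier shift at the two levels with the other basis set, and by how much? Taking them in turn, going from B3LYP-D3(BJ)/def2-SVP to M06-2X/def2-TZVP//B3LYP-D3(BJ)/def2-SVP, in electronic energy in the gas phase, raises the barrier, counted from the minimum at the reactant end of the path, by 2.6 kcal/mol. For the remaining level, going from B3LYP-D3(BJ)/def2-SVP to ωB97M-V/def2-TZVP//B3LYP-D3(BJ)/def2-SVP, in electronic energy in the gas phase, raises the barrier, counted from the minimum at the reactant end of the path, by 3.3 kcal/mol.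

Now the barriers themselves, in the same order of levels: keeping the structures of the saddle point and of the minima on both sides as B3LYP-D3(BJ)/def2-SVP gave them, the barrier in electronic energy above the minimum at the reactant end of the path in the gas phase is 95.9 kcal/mol at B3LYP-D3(BJ)/def2-SVP, 98.7 kcal/mol at B3LYP/def2-SVP, 98.6 kcal/mol at M06-2X/def2-TZVP and 99.3 kcal/mol at ωB97M-V/def2-TZVP.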